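Look at what sits on the reacting atoms in `C1CC([C:1]2=[CH:7][CH2:2][N:5]=[N:4][CH2:6]2)C1>>C1CC([C:1]([CH:7]=[CH2:2])=[CH2:6])C1.[N:4]#[N:5]`. C1 carries a cyclobutyl group, C7 next to it carries one hydrogen, and C2 and C6 are methylene carbons, each bonded to one nitrogen of the ring. How is that ring built? It has six atoms as drawn, four carbons and two nitrogens, with a carbon-carbon double bond between C1 and C7 and a nitrogen-nitrogen double bond between N4 and N5. The cyclobutyl group has a ring of its own, with four carbons, and you will find none of its bonds among those that change.

So what can leave? You see two nitrogens already bonded to each other, and each has just one bond to carbon: N4 to C6 and N5 to C2. C6-N4 breaks and C2-N5 breaks, and the nitrogen pair leaves as a molecule of its own. What does that do to the nitrogen pair? N5-N4 rises to a triple bond.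

And what is left of the ring? You now have an open chain of four carbons, running C6, C1, C7, C2, with the cyclobutyl group still on C1. The two end carbons have each lost their bond to nitrogen. C6-C1 rises to a double bond, C7-C2 rises to a double bond, and C1-C7 drops to a single bond. Count the changes on the drawing: two bonds break, three gain order and one loses order, and the product is a diene with the cyclobutyl group on an inner carbon.

Now, how high is the barrier to all this?

Energies are electronic, at B3LYP-D3(BJ)/def2-SVP; the barrier is counted from the minimum at the reactant end of the path; each number in a solvent rests on single points at the gas-phase geometries and is set against the gas phase; 0.5 kcal/mol or less counts as about the same.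

The calculation gives a barrier of 10.5 kcal/mol in the gas phase for this step.

In the conductor-like model acetonitrile raises the barrier by 2.1 kcal/mol and toluene raises it by 1.2 kcal/mol.

C1 keeps its cyclobutyl group on both sides of the arrow.

In SMD acetonitrile raises the barrier by 2.9 kcal/mol and toluene raises it by 1.7 kcal/mol.

Between the conductor-like model and SMD the barrier differs most for acetonitrile: by 0.8 kcal/mol, SMD's being the higher.

Charges are IAO charges.

The labelled atoms are the ring carbons C1, C2, C6 and C7 and the ring nitrogens N4 and N5: C6-N4 and C2-N5 break, C6-C1 and C7-C2 rise to double bonds, C1-C7 drops to a single bond and N5-N4 rises to a triple bond.

At the transition state the labelled atoms bear about as much charge, signs aside, as at the reactant end of the path.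

Of every 100 steps computed alike whose labelled atoms bear about as much charge, signs aside, at the transition state, acetonitrile in the conductor-like model lowers the barrier in 54, leaves it about the same in 33 and raises it in 13: this step is one of the 13 with the higher barrier; in SMD acetonitrile raises this step's barrier.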